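`C[Si](C)(C)C[N+:7]([C-:9](C)[CH:6]=[CH2:5])=[CH2:3]`

The bond to make is C3-C5, and as drawn no bond breaks outright: `C[Si](C)(C)C[N+:7]([C-:9](C)[CH:6]=[CH2:5])=[CH2:3]>>C[Si](C)(C)C[N:7]1[C:9](C)=[CH:6][CH2:5][CH2:3]1`. The rest of the chain has to reorganise around that new bond. N7-C3 drops to a single bond, C6-C5 drops to a single bond, and C9-C6 rises to a double bond. The formal charges on N7 and C9 are gone in the product, `CC1=CCCN1C[Si](C)(C)C`, which carries a five-membered ring with the nitrogen in it.

Now the one change. Swap the (trimethylsilyl)methyl group on N7 for a 4-nitrophenyl group, leave everything else alone, and the reaction reads `C[C-:9]([CH:6]=[CH2:5])[N+:7](c1ccc([N+](=O)[O-])cc1)=[CH2:3]>>C[C:9]1=[CH:6][CH2:5][CH2:3][N:7]1c1ccc([N+](=O)[O-])cc1`. In the new group a ring carbon is attached to N7, and the nitro group stands opposite it on the ring. N7 keeps its three neighbours through the step, and it is bonded directly to C3, one end of the new bond. The varied group therefore sits next to an atom that gains a bond, without being on that atom.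

As someone deciding which substrate to make, I have three questions. How high is the barrier in each member? How far has C3-C5 come at each transition state? Where does each step end?

For the energies, unless something else is named, an energy here is an electronic energy at ωB97M-V/def2-TZVP on geometries from B3LYP-D3(BJ)/def2-SVP in the gas phase and a barrier is counted from the reactant at its lowest located minimum. On the barrier, from the (trimethylsilyl)methyl member to the 4-nitrophenyl member the barrier in electronic energy above the reactant at its lowest located minimum at ωB97M-V/def2-TZVP//B3LYP-D3(BJ)/def2-SVP in the gas phase goes down by 1.9 kcal/mol, from 11.3 kcal/mol to 9.4 kcal/mol.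

Next, the transition states themselves. To follow the bonds, the bond orders are of Wiberg's kind, in the IAO basis, at B3LYP-D3(BJ)/def2-SVP. Placed on the path, the transition state is early in both members. The varied group stands one atom from C3. The bond to ask about is the new one, C3-C5. The share of its change in bond order that C3-C5 has made at the transition state of the (trimethylsilyl)methyl member, 30%, and that at the transition state of the 4-nitrophenyl member, 26%, are about the same.

Then the closed ring at the end of each step. The reaction energy in electronic energy between the reactant and the product, each at its lowest located minimum at ωB97M-V/def2-TZVP//B3LYP-D3(BJ)/def2-SVP in the gas phase for the 4-nitrophenyl member, -50.7 kcal/mol, is lower than that for the (trimethylsilyl)methyl member, -43.5 kcal/mol.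

One check remains on how much of this hangs on the method. For the pair of barriers, the barrier in electronic energy above the reactant at its lowest located minimum at B3LYP-D3(BJ)/def2-SVP in the gas phase for the 4-nitrophenyl member, 10.3 kcal/mol, is lower than that for the (trimethylsilyl)methyl member, 12.9 kcal/mol.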